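Question: follow the ring closure of `[H]/[N:5]=[CH:3]\[CH:2]=[C:8]=N` to `N=[C:8]1[CH:2]2[NH:5][CH:3]12` along its computed path and say where the transition state lies and what the climb costs.

Two bonds have to be made, C3-C8 and C2-N5, and the drawn structures show no bond that breaks. In the reactant the chain runs from N5 through C3 and C2 to C8, and C8 carries a terminal nitrogen outside the reacting set. N5 is doubly bonded to C3, and C2 is doubly bonded to C8. In the product C3 is joined to C8 and C2 is joined to N5, so two three-membered rings share the bond between C2 and C3. C3-N5 drops to a single bond, and so does C2-C8. The double bond from C8 to the outer nitrogen is drawn on both sides of the arrow. The whole change reads `[H]/[N:5]=[CH:3]\[CH:2]=[C:8]=N>>N=[C:8]1[CH:2]2[NH:5][CH:3]12`. At the saddle point the reacting atoms form a ring of four atoms.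

Three things are open. How many stages does the path have? Where on it does the transition state lie? Which of the two new bonds has come further there?

Two conventions come in here. On the energies, what follows is electronic energy at B3LYP-D3(BJ)/def2-SVP in the gas phase wherever nothing else is named, with each barrier counted from the minimum at the reactant end of the path. On the bonds, the bond orders are of Wiberg's kind, in the IAO basis.

The walk starts at the reactant end, and the quantities to watch are the two distances that have to close. 2% into the stretch of the path in which the bonds change, the electronic energy at B3LYP-D3(BJ)/def2-SVP in the gas phase stands at 28.1 kcal/mol above the minimum at the reactant end of the path; C3-C8 is 2.06 Å long (bond order 0.10), C2-N5 is 2.37 Å long (0.08).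

The next place to look at is the top of the profile, with the same two contacts in view. 56% into that stretch the energy stands at 80.5 kcal/mol; C3-C8 is 1.59 Å long (bond order 0.75), C2-N5 is 2.09 Å long (0.52). As for its place on the path, judged by how far the bond changes have come, the transition state is late. On the stages, the path runs in one stage. For the two new bonds, at the transition state, C3-C8 is further along than C2-N5. Each bond also has a midpoint of its own: C3-C8 reaches half of its change at 39% of the stretch of the path in which the bonds change, and C2-N5 reaches half of its change at 56% of that stretch.

What remains is the product end of the stretch, where both rings of the bicycle are to be checked. 98% into the stretch of the path in which the bonds change, the electronic energy at B3LYP-D3(BJ)/def2-SVP in the gas phase stands at 51.2 kcal/mol above the minimum at the reactant end of the path; C3-C8 is 1.48 Å long (bond order 0.96), C2-N5 is 1.60 Å long (0.91).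

Now the cost of the step. The path's own profile yields an 80.5 kcal/mol barrier in electronic energy above the minimum at the reactant end of the path at B3LYP-D3(BJ)/def2-SVP in the gas phase. A single-point energy on the same geometries returns an 80.0 kcal/mol barrier in electronic energy above the minimum at the reactant end of the path at ωB97M-V/def2-TZVP//B3LYP-D3(BJ)/def2-SVP in the gas phase.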